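`C/[N+:2]([CH2-:8])=[CH:3]/[C:4](C)=O.C[C:7](CC#N)=[CH2:9]`

Two bonds have to be made, C3-C7 and C8-C9, in the reaction `C/[N+:2]([CH2-:8])=[CH:3]/[C:4](C)=O.C[C:7](CC#N)=[CH2:9]>>C[N:2]1[CH2:8][CH2:9][C@:7](C)(CC#N)[C@@H:3]1[C:4](C)=O`. C3-C7 forms between the carbon next to the carbonyl group and the substituted alkene carbon. C8-C9 forms between the two methylene ends. In the same step C7-C9 and N2-C3 each drop to a single bond. As drawn, from left to right, this step is a 1,3-dipolar cycloaddition of an azomethine ylide to an alkene.

One partner is `C/[N+:2]([CH2-:8])=[CH:3]/[C:4](C)=O`. Its C8 is a methylene end with the formal negative charge. N2 carries the formal positive charge and a methyl group, and a double bond joins it to C3. C3 also bears the carbonyl carbon C4, which belongs to an acetyl group.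

The other partner is `C[C:7](CC#N)=[CH2:9]`. There C9 is a methylene end, doubly bonded to C7, and C7 bears a methyl group and a cyanomethyl group.

The product `C[C:4](=O)[C@@H:3]1[N:2](C)[CH2:8][CH2:9][C@:7]1(C)CC#N` holds a five-membered ring. In the drawn product N2 is bonded to C8 and C3, C8 to C9, C9 to C7 and C7 to C3.

The path comes next, in energies and bond orders. Unless something else is named, an energy here is an electronic energy at B3LYP-D3(BJ)/def2-SVP in the gas phase and a barrier is counted from the complex of the two partners. By bond order is meant the Wiberg bond order in the IAO basis, by charge the IAO charge. In the calculation, how far apart do C3 and C7, and C8 and C9, stand at the first point to look at? 2% of the way along the stretch of the path in which the bonds change, the electronic energy at B3LYP-D3(BJ)/def2-SVP in the gas phase lies 3.7 kcal/mol above the complex of the two partners; C3-C7 measures 2.98 Å (bond order 0.05), C8-C9 measures 2.63 Å (0.09).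

Where does the transition state lie? The transition state lies at 32% of the stretch of the path in which the bonds change. Its shape is endo, with the acetyl carbonyl group s-cis to the N2-C3 double bond.

How high does the transition state stand? The calculation gives an 8.8 kcal/mol barrier in electronic energy above the complex of the two partners at B3LYP-D3(BJ)/def2-SVP in the gas phase. Beside it stands a 12.8 kcal/mol barrier in electronic energy above the complex of the two partners at ωB97M-V/def2-TZVP//B3LYP-D3(BJ)/def2-SVP in the gas phase.

How far have the forming bonds come at that point? At the transition state the two forming bonds stand, on average, at 30% of their change in bond order; under 40% counts as early and over 60% as late, so it is early; the per cent of the stretch measures something else, the place on the way.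

Which of the two new bonds has come further there? At the transition state, C8-C9 is further along than C3-C7.

Do the two bonds change together or one after the other? Along the path C3-C7 lags behind C8-C9. Bond by bond, C8-C9 reaches half of its change at 36% of the stretch of the path in which the bonds change, and C3-C7 reaches half of its change at 63% of that stretch. The path has a single stage.

Which distances do C3-C7 and C8-C9 reach at the close of the stretch? 100% of the way along the stretch of the path in which the bonds change, the electronic energy at B3LYP-D3(BJ)/def2-SVP in the gas phase lies 27.6 kcal/mol below the complex of the two partners; C3-C7 measures 1.72 Å (bond order 0.86), C8-C9 measures 1.55 Å (0.99). The point at 100% of that stretch is not the path's end: its energy stands 9.0 kcal/mol above the minimum at the product end of the path. The path carries a reaction energy of -36.6 kcal/mol in electronic energy between the minima at the two ends of the path at B3LYP-D3(BJ)/def2-SVP in the gas phase.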